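The drawing comes first: `C[C:7](=O)[O:6][N-:8][C:4](=[O:9])[CH2:3]CC(F)F>>C[C:7](=O)[O-:6].FC(F)C[CH2:3][N:8]=[C:4]=[O:9]`. N8 bears the formal negative charge and stands between C4 and O6. O6 carries the acetyl group, whose carbonyl carbon is C7. C4 holds the doubly bonded O9 and the methylene carbon C3, and the chain runs from C3 through one further methylene group to a carbon with two fluorine atoms. As drawn, from left to right, this step is a Lossen rearrangement of an O-acyl hydroxamate anion to an isocyanate and a carboxylate ion.

Reading across the arrow, C3-N8 forms, while C3-C4 and N8-O6 break. C4-N8 rises to a double bond. O6 leaves with C7 as the carboxylate. What has to be known? Does an intermediate stand between the two ends? Which bond moves first? Where does the negative charge go?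

On the intermediate, the calculation is plain: the path runs in one stage. How long are the three bonds at the saddle point? The starting lengths are needed for comparison. The path starts from a C3-C4 distance of 1.53 Å at the reactant end of the path and an N8-O6 distance of 1.45 Å, and it ends with a C3-N8 distance of 1.44 Å at the product end of the path. The saddle point itself has lengths of 2.04 Å for C3-N8 and 1.75 Å for C3-C4 and 2.18 Å for N8-O6 at the transition state.

How far has each of the three bonds come? For this question, bond orders are Wiberg bond orders in the IAO basis and charges are IAO charges, at B3LYP-D3(BJ)/ma-def2-SVP (with p functions on hydrogen). In these terms, C3-N8 stands at 32% of its change in bond order at the transition state; C3-C4 stands at 44% of its change in bond order; N8-O6 stands at 75% of its change in bond order. At the transition state, N8-O6 is further along than C3-N8, and at the transition state, N8-O6 is further along than C3-C4. As for the sequence, along the path N8-O6 changes before C3-N8, and along the path C3-C4 lags behind N8-O6. Which motion does the saddle point carry? The optimised structure has a single imaginary frequency of 558i cm-1, and of the stretching of the three forming and breaking bonds in the imaginary mode, N8-O6 makes up 47%.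

What has become of C4-N8 by this point? The structure shows a bond order of 1.75 for C4-N8 at the transition state.

Where between reactant and product does the saddle point lie? The saddle point is central, and on average the three forming and breaking bonds stand at 50% of their change in bond order at the transition state.

Now the charge. The reactant has a charge of -0.41 e on N8 at the reactant end of the path and a charge of -0.28 e on O6. The saddle point has a charge of -0.30 e on N8 at the transition state and a charge of -0.60 e on O6.

How high is the pass, and how much does the answer depend on the method? For what comes next, energies are given in electronic energy at M06-2X/def2-TZVP//B3LYP-D3(BJ)/ma-def2-SVP (with p functions on hydrogen) in a conductor-like polarizable continuum model of water and a barrier is counted from the minimum at the reactant end of the path, unless something else is named; the geometries were optimised in that medium too. With the saddle point and the minima on both sides kept as optimised at B3LYP-D3(BJ)/ma-def2-SVP (with p functions on hydrogen), the barrier in electronic energy above the minimum at the reactant end of the path in a conductor-like polarizable continuum model of water comes to 28.9 kcal/mol at B3LYP-D3(BJ)/ma-def2-SVP (with p functions on hydrogen), 25.9 kcal/mol at B3LYP-D3(BJ)/def2-TZVP, 30.4 kcal/mol at PBE0-D3(BJ)/def2-TZVP, 31.6 kcal/mol at ωB97M-V/def2-TZVP and 32.6 kcal/mol at M06-2X/def2-TZVP. Does the medium matter? Going from the gas phase to a conductor-like polarizable continuum model of water at B3LYP-D3(BJ)/ma-def2-SVP (with p functions on hydrogen), both on the geometries optimised in a conductor-like polarizable continuum model of water, in electronic energy, moves the barrier, counted from the minimum at the reactant end of the path, by 0.9 kcal/mol: the two values count as about the same.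

Where does the step end? The calculation closes the path with a reaction energy of -28.0 kcal/mol at M06-2X/def2-TZVP//B3LYP-D3(BJ)/ma-def2-SVP (with p functions on hydrogen) in a conductor-like polarizable continuum model of water, in electronic energy, between the minima at the two ends of the path.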